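Take the step as drawn and read the groups off it before anything else: `[Cl:7][C:4][Cl:9].CC(C)C[C:8]#[C:6]C(F)(F)F>>CC(C)C[C:8]1=[C:6](C(F)(F)F)[C@:4]1([Cl:7])[Cl:9]`. As drawn, from left to right, this step is an addition of a singlet carbene to an alkyne (a cyclopropene forms).

What do you see on the left? The carbene `[Cl:7][C:4][Cl:9]` has a single carbon, C4, and its only neighbours are two chlorine atoms, Cl7 and Cl9. Its partner is the alkyne `CC(C)C[C:8]#[C:6]C(F)(F)F`, with a triple bond between C8 and C6. What sits on those two carbons? C8 bears an isobutyl group, attached through its methylene carbon, and C6 bears a trifluoromethyl group. Neither alkyne carbon carries a hydrogen.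

And on the right? You find one molecule, the cyclopropene `CC(C)C[C:8]1=[C:6](C(F)(F)F)[C:4]1([Cl:7])[Cl:9]`. Its ring has three atoms. Which bonds are new on this side? They are C4-C8 and C4-C6, and you can see that both start from the carbene carbon. Which bonds are gone? None is drawn as broken. C8-C6, a triple bond in the alkyne, is drawn as a double bond in the product. What does C4 carry now? It has four neighbours: Cl7, Cl9, C6 and C8.

A reaction energy is the difference between the separate, relaxed molecules of the two sides; only the level of the energy changes: the geometries are those of B3LYP-D3(BJ)/def2-SVP; the comparison is of electronic energies in the gas phase. At B3LYP-D3(BJ)/def2-SVP this step's reaction energy is -73.0 kcal/mol; at B3LYP-D3(BJ)/def2-TZVP it is -64.3 kcal/mol; that is a shift of +8.7 kcal/mol. Within the class, over 239 counted steps, the median shift is +8.1 kcal/mol, with eight of ten between +6.8 kcal/mol and +9.2 kcal/mol; this step, one of those counted, lies inside that span. For a further step of this class, add 8.1 kcal/mol to the value at B3LYP-D3(BJ)/def2-SVP, and the result estimates its reaction energy at B3LYP-D3(BJ)/def2-TZVP, usually to within 1.3 kcal/mol (how far the span above reaches from its median); what the margin covers is the shift's spread among the counted steps, not the error of either level. On this step: -73.0 kcal/mol plus 8.1 kcal/mol gives -64.9 kcal/mol, where B3LYP-D3(BJ)/def2-TZVP gives -64.3 kcal/mol; the difference, 0.6 kcal/mol, is inside the margin.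

How often such an estimate holds was counted on some computed cases of the class; for further cases it may hold less often.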